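The bonds first, in this cobalt hydride alkene complex and the alkyl it gives: `[CoH:3]<-1(<-[C-:1]#[O+])(<-[P:6](c2ccccc2)(C)C)(<-[C-]#[O+])<-[CH2:4]=[CH:5]1c1c(C)n(C)/c(=N/S(=O)(=O)c2cc([N+](=O)[O-])ccc2)s1>>[Co:3](<-[P:6](c1ccccc1)(C)C)(<-[C-:1]#[O+])([CH2:4][CH2:5]c1c(n(/c(=N/S(=O)(c2cc([N+]([O-])=O)ccc2)=O)s1)C)C)<-[C-]#[O+]`. C5-H3 forms, and Co3-H3 and Co3-C5 pass into an agostic contact. The step is an insertion of an alkene into a cobalt-hydrogen bond that gives the linear alkyl. At the start Co3 bears dimethylphenylphosphine and two carbon monoxide ligands. Both energies and geometries are those of a neural network potential, OrbMol v2; OrbMol v2 was fitted to ωB97M-V/def2-TZVPD, and a small network taught at that level on similar steps corrected energies and geometries alike. The alkene starts lined up with the bond from Co3 to H3. C4 is the terminal carbon of the alkene, and C5 carries a heterocycle of sulfur and nitrogen that bears a nitrophenylsulfonyl imine. At the start P6 stands opposite H3 on Co3, and at the end it still stands opposite H3.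

The forecaster was given the drawing, the kind of step, the method and a note on the starting form, and no number. The forecaster reasoned that the phosphine opposite H3 was a strong donor that would keep the Co3-H3 bond hydridic and labile, while the carbonyls pulled electron density away; it mistakenly held that they supported back-donation into the alkene, when in fact they compete with the alkene for that density. It judged that the electron-poor ring on C5 would help the alkene accept back-donation and hold firmly, which would stabilise the start and raise the barrier a little. It reasoned that the alignment left little reorganisation to do, and that the ring would hinder the hydrogen's arrival at C5 somewhat yet could also help by accepting charge. It expected an unsaturated alkyl held by C4 alone, which would lose the alkene's conjugation with the ring and its back-bonding but win some energy back through an agostic contact from C5-H3 or a weak contact from the ring, and it judged the step balanced and a little uphill. The forecaster also expected an early-to-middling saddle point, strongly hydride-bridged, with Co3-H3 stretched only slightly and C5-H3 still long.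

Numbers mean gas-phase electronic energy, measured from the starting minimum. The calculation gave a climb of 5.2 kcal/mol to the saddle point. The barrier is that of one starting conformer. For the barrier the forecast stood at 9.0 kcal/mol, 3.8 kcal/mol too high. The step ends 2.7 kcal/mol above its start, and the guess for end minus start, 3.0 kcal/mol, ended up 0.3 kcal/mol too high. One barrier of the step, forward or back, lies near the error of the method. Zero-point energy is missing from the electronic energies, and a hydrogen moves in this step.

Now the geometry. C5-H3 is 1.60 Å at the top and 1.24 Å at the finish, and for C5-H3 at the saddle point the guess came to 1.70 Å, 0.10 Å too long. Co3-H3 moves from 1.48 Å at the outset to 1.50 Å at the top and to 1.62 Å at the finish, and the guess of 1.51 Å for Co3-H3 at the transition state came out 0.01 Å too long. Co3-C5 moves from 2.19 Å through 2.12 Å at the top to 2.14 Å. At the end H3 and C5 are held by Co3 in an agostic contact, which the drawing omits. The angle Co3-H3-C5 is 86° at the top. The alkene carbons and their hold on the metal come next. At the top C5-C4 is 1.41 Å; it is 1.37 Å at the outset and 1.48 Å at the finish. Co3-C4 runs from 2.05 Å at the top to 1.96 Å at the finish. The remaining ligands on the cobalt follow along. Co3-P6 is 2.19 Å at the outset, 2.16 Å at the top and 2.14 Å at the finish. At the top Co3-C1 comes to 1.79 Å; it is 1.76 Å at the outset and 1.82 Å at the finish.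

Keep the limits of this work in view when you use it. All three points were treated as singlets. Forms with the ligands rearranged were not computed. No other reactive group of the molecule was examined. This is one step of the cycle, from a complex taken as formed. The drawing fixed which carbon ends on cobalt, and the calculation did not choose it.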